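`[CH2:7]=[CH:2][CH:3]=[CH2:6].N#C/[CH:5]=[CH:8]/Cl`

Look at the ring of atoms in which the bonds change: C7, C2, C3, C6, C8 and C5, the six reacting atoms that make up the ring at the saddle point, which has the endo shape. Where do these atoms come from? Four of them belong to the diene `[CH2:7]=[CH:2][CH:3]=[CH2:6]`, with the methylene ends C7 and C6 outside and C2 and C3 inside. The other two belong to `N#C/[CH:5]=[CH:8]/Cl`, where C5 carries the cyano group and C8 carries the chlorine.

Now read off what has to happen on the way to `N#C[C@@H:5]1[CH2:7][CH:2]=[CH:3][CH2:6][C@H:8]1Cl`. C7-C5 forms and C6-C8 forms. C7-C2 drops to a single bond, and C3-C6 drops to a single bond. C5-C8 drops to a single bond too. C2-C3 rises to a double bond. You can check all of that on the drawn product, a cyclohexene with the cyano group and the chlorine on neighbouring ring carbons.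

How high is the saddle point above the two molecules you started from? Before you hear any energy, you need the convention: the level is B3LYP-D3(BJ)/def2-SVP in the gas phase and the energies are given in electronic energy, unless something else is named; a barrier is counted from the separated molecules. The saddle point and the minima on both sides were optimised at that level; every other level is a single point on those structures. That leaves you with two questions. What does each change of level do to the barrier? And what does the barrier come to at each level?

Take the shifts in turn, beginning with the level that keeps the basis set. Here, in electronic energy in the gas phase, the change from B3LYP-D3(BJ)/def2-SVP to B3LYP/def2-SVP//B3LYP-D3(BJ)/def2-SVP raises the barrier, counted from the separated molecules, by 9.7 kcal/mol. Next comes the level with the other basis set, where in electronic energy in the gas phase, the change from B3LYP-D3(BJ)/def2-SVP to B3LYP-D3(BJ)/def2-TZVP//B3LYP-D3(BJ)/def2-SVP raises the barrier, counted from the separated molecules, by 3.3 kcal/mol. What about the third level? For that one, in electronic energy in the gas phase, the change from B3LYP-D3(BJ)/def2-SVP to ωB97M-V/def2-TZVP//B3LYP-D3(BJ)/def2-SVP raises the barrier, counted from the separated molecules, by 5.9 kcal/mol.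

Now the barriers themselves, in the same order. As the starting value the calculation gives a 14.2 kcal/mol barrier in electronic energy above the separated molecules at B3LYP-D3(BJ)/def2-SVP in the gas phase. The single point that goes with the first shift yields a 24.0 kcal/mol barrier in electronic energy above the separated molecules at B3LYP/def2-SVP//B3LYP-D3(BJ)/def2-SVP in the gas phase. With the second shift belongs a 17.5 kcal/mol barrier in electronic energy above the separated molecules at B3LYP-D3(BJ)/def2-TZVP//B3LYP-D3(BJ)/def2-SVP in the gas phase. And the third? There you find a 20.2 kcal/mol barrier in electronic energy above the separated molecules at ωB97M-V/def2-TZVP//B3LYP-D3(BJ)/def2-SVP in the gas phase.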